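Take the drawing as it stands: `CCC(=O)[C:1]1=[CH:6][CH2:3][N:9]=[N:8][C@@H:4]1C>>CCC(=O)/[C:1]([CH:6]=[CH2:3])=[CH:4]\C.[N:9]#[N:8]`. C1 carries the propanoyl group, an ethyl ketone joined through its carbonyl carbon, and it is one end of the ring's carbon-carbon double bond. The other end of that double bond, C6, carries one hydrogen and no substituent. C4 stands next to C1 and bears a methyl group and one hydrogen; it is the stereocentre of the starting material and is bonded to N8. C3 is an unsubstituted methylene between C6 and N9. The starting material is a six-membered ring of four carbons and two adjacent nitrogens, and a double bond joins those nitrogens. In the reaction, C3-N9 and C4-N8 break, and the nitrogen pair leaves as dinitrogen, with N8-N9 rising to a triple bond. In the carbon framework, C3-C6 rises to a double bond, C1-C4 rises to a double bond, and C6-C1 drops to a single bond. The organic product is an open chain in which C3 is a terminal methylene and C4 is a double-bond carbon.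

Of this reaction's class 48 reactions are computed by us and summarised on a card (the numbers of one class's reactions, counted together); each is, as drawn, a retro-Diels-Alder loss of dinitrogen from a 3,6-dihydropyridazine to a diene; without exception they start from a 3,6-dihydropyridazine with groups beside nitrogen and on the double bond; of each the card counts the path that forms the new stereogenic double bond in the (Z) form. At ωB97M-V/def2-TZVP//B3LYP-D3(BJ)/def2-SVP in the gas phase, all energies are electronic; a barrier counts from the minimum at the reactant end of the path. Eight of ten barriers of the card lie between 11.0 kcal/mol and 16.7 kcal/mol; the median is 14.0 kcal/mol. The card's test on itself: each member is left out in turn and given the median of the others; the mean absolute error is 2.1 kcal/mol, and 40% of the estimates lie within two kcal/mol. The card's estimate for this reaction, made without it, comes to 14.0 kcal/mol. For this reaction the calculation gives a barrier of 10.8 kcal/mol. Held against the range that eight in ten of the card's barriers fill, this barrier lies under its lower end. The estimate is 3.2 kcal/mol too high; this miss is larger than the card's mean error, 2.1 kcal/mol. For the two breaking bonds the card keeps two counts: one of the shorter and one of the longer in each reaction; at the saddle point, the shorter breaking bond (C4-N8 here) spans 1.71 Å to 1.84 Å over the card's middle eight tenths, is estimated at 1.80 Å and calculated at 1.78 Å; the longer breaking bond (C3-N9 here) spans 1.85 Å to 1.97 Å over the card's middle eight tenths, is estimated at 1.88 Å and calculated at 1.87 Å.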